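I start with the bonds in `O=c1o[cH:1][cH:9][cH:4][cH:3]1.FC(F)(F)[CH:6]=[CH2:2]>>O=C1O[C@@H:1]2[CH:9]=[CH:4][C@H:3]1[C@@H:6](C(F)(F)F)[CH2:2]2`. C3-C6 has to form, and C1-C2 has to form. In the drawing, no bond has to break outright. C1 is bonded to the ring oxygen, and C3 is bonded to the carbonyl carbon. C6 carries the trifluoromethyl group, and C2 is the methylene end. So the carbon with the trifluoromethyl group goes to C3, and the methylene end goes to C1. C6-C2 drops to a single bond. C3-C4 and C9-C1 drop to single bonds too. C4-C9 rises to a double bond. The carbonyl carbon and the ring oxygen stay in place, as a bridge between C3 and C1.

The step drawn here, read from left to right, is a Diels-Alder reaction of a 2-pyrone with an alkene.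

I need the source of the structures next. The saddle point and the minima on both sides were optimised at B3LYP-D3(BJ)/def2-SVP, in gas phase. Every other level is a single point on those structures. Now I can put my questions. How high is the saddle point? How far does that number differ from level to level? And what does each level say about the step as a whole?

I fix the convention now: barriers are counted from the separated molecules; unless something else is named they are given in electronic energy, in the gas phase, at B3LYP-D3(BJ)/def2-SVP.

The height I asked about comes out as a barrier of 14.4 kcal/mol in electronic energy above the separated molecules at B3LYP-D3(BJ)/def2-SVP in the gas phase. I go through the single points one functional at a time. The calculation gives a barrier of 14.1 kcal/mol in electronic energy above the separated molecules at B3LYP-D3(BJ)/6-31G(d)//B3LYP-D3(BJ)/def2-SVP in the gas phase. Next I have a barrier of 14.5 kcal/mol in electronic energy above the separated molecules at M06-2X/6-31G(d)//B3LYP-D3(BJ)/def2-SVP in the gas phase. Then comes a barrier of 16.4 kcal/mol in electronic energy above the separated molecules at M06-2X/6-311+G(d,p)//B3LYP-D3(BJ)/def2-SVP in the gas phase. The remaining single point yields a barrier of 22.0 kcal/mol in electronic energy above the separated molecules at ωB97X-D/def2-TZVP//B3LYP-D3(BJ)/def2-SVP in the gas phase.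

Now the reaction energies, in the same order. The optimisation level itself has a -29.2 kcal/mol reaction energy in electronic energy between the separate, relaxed molecules of the two sides at B3LYP-D3(BJ)/def2-SVP in the gas phase. Next to it stands a -29.3 kcal/mol reaction energy in electronic energy between the separate, relaxed molecules of the two sides at B3LYP-D3(BJ)/6-31G(d)//B3LYP-D3(BJ)/def2-SVP in the gas phase. I move on to a -36.3 kcal/mol reaction energy in electronic energy between the separate, relaxed molecules of the two sides at M06-2X/6-31G(d)//B3LYP-D3(BJ)/def2-SVP in the gas phase. Then I write down a -32.4 kcal/mol reaction energy in electronic energy between the separate, relaxed molecules of the two sides at M06-2X/6-311+G(d,p)//B3LYP-D3(BJ)/def2-SVP in the gas phase. I close this list with a -29.6 kcal/mol reaction energy in electronic energy between the separate, relaxed molecules of the two sides at ωB97X-D/def2-TZVP//B3LYP-D3(BJ)/def2-SVP in the gas phase.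

Now I return to the barrier and take the shifts, level by level. To begin, set against B3LYP-D3(BJ)/def2-SVP, B3LYP-D3(BJ)/6-31G(d)//B3LYP-D3(BJ)/def2-SVP moves the barrier, counted from the separated molecules, by 0.3 kcal/mol, which counts as about the same, both in electronic energy in the gas phase. Next, set against B3LYP-D3(BJ)/def2-SVP, M06-2X/6-31G(d)//B3LYP-D3(BJ)/def2-SVP moves the barrier, counted from the separated molecules, by 0.1 kcal/mol, which counts as about the same, both in electronic energy in the gas phase. Then, set against B3LYP-D3(BJ)/def2-SVP, M06-2X/6-311+G(d,p)//B3LYP-D3(BJ)/def2-SVP raises the barrier, counted from the separated molecules, by 2.0 kcal/mol, both in electronic energy in the gas phase. Finally, set against B3LYP-D3(BJ)/def2-SVP, ωB97X-D/def2-TZVP//B3LYP-D3(BJ)/def2-SVP raises the barrier, counted from the separated molecules, by 7.6 kcal/mol, both in electronic energy in the gas phase.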